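The ring of atoms in which the bonds change has five members at the saddle point of `C=C[C:4]#[N+:3][O-:5].O=C/[CH:8]=[CH:1]/c1ccco1>>C=C[C:4]1=[N:3][O:5][C@H:1](c2ccco2)[C@H:8]1C=O`: C4, N3 and O5 come from the nitrile oxide, C8 and C1 from the alkene of the aldehyde. At the transition state the aldehyde's carbonyl group is s-trans to the reacting double bond C8-C1. In `C=C[C:4]#[N+:3][O-:5]` the three atoms run in a row, C4, N3, O5. C4 is joined to N3 by a triple bond and also bears a vinyl group; N3 carries a formal positive charge, and O5, joined to N3 by a single bond, carries a formal negative charge. In `O=C/[CH:8]=[CH:1]/c1ccco1` the double bond C8-C1 has two different ends: C8 bears the formyl group, and C1 bears the furan ring through the ring carbon next to the ring oxygen. The chain of three atoms has C4 and O5 as its ends, the alkene has C8 and C1, and two orientations are open. The drawn product has one of them: C4-C8 forms and O5-C1 forms, so O5 ends up on the carbon with the furan ring and C4 on the carbon with the formyl group. In the same step C8-C1 drops to a single bond and C4-N3 drops to a double bond. The formal charges on N3 and O5 are gone in the product as drawn. The vinyl group, the formyl group and the furan ring are drawn unchanged, and they stand as substituents on C4, C8 and C1 of the new ring. C8 and C1 are stereocentres in `C=C[C:4]1=[N:3][O:5][C@H:1](c2ccco2)[C@H:8]1C=O`, each with one hydrogen. No structure was relaxed in a solvent: each number there rests on single points at the gas-phase geometries and is set against the gas phase; energies are electronic, at B3LYP-D3(BJ)/def2-SVP, the barrier counted from the complex of the two partners; 0.5 kcal/mol or less counts as about the same. For the closure of C4-C8 and O5-C1 the calculation gives a barrier of 15.3 kcal/mol in the gas phase. In the conductor-like model acetonitrile raises the barrier by 0.6 kcal/mol and toluene raises it by 0.3 kcal/mol: the second counts as about the same as in the gas phase. In SMD acetonitrile raises the barrier by 0.6 kcal/mol and toluene raises it by 0.7 kcal/mol. Which of the two continuum models is used, the conductor-like one or SMD, moves the barrier by no more than 0.5 kcal/mol for either solvent. By charge is meant the IAO charge. The labelled atoms are C4, N3 and O5 of the nitrile oxide and C8 and C1 of the alkene as drawn; at them C4-C8 and O5-C1 form, C8-C1 drops to a single bond and C4-N3 drops to a double bond. The labelled atoms bear 0.12 e less charge, whatever its sign, at the transition state than at the reactant end of the path. Of every 100 steps computed alike whose labelled atoms bear over 0.10 e less charge, signs aside, at the transition state, acetonitrile in the conductor-like model lowers the barrier in 30, leaves it about the same in 35 and raises it in 35: this step is one of the 35 with the higher barrier; in SMD acetonitrile raises this step's barrier.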